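The forecaster had the drawn structures, the list of bonds that change, the level of theory and the medium. It had no number from the calculation: no energy, no distance, no bond order. The step in front of it was this one: `CC(C)C[C@H:7]1[CH2:1][C:2](=O)[CH2:9]1>>CC(C)C[CH:7]=[CH2:9].O=[C:2]=[CH2:1]`. As drawn, from left to right, this step is a [2+2] cycloreversion of a cyclobutanone to a ketene and an alkene.

The labels deserve a careful reading before anything else. The starting cyclobutanone, `CC(C)C[CH:7]1[CH2:1][C:2](=O)[CH2:9]1`, is a four-membered ring. Going round it, one meets C1, C2, C9 and C7. C2 carries the carbonyl oxygen, C1 and C9 are the methylene carbons on either side of it, and C7, across the ring from C2, carries the isobutyl group and one hydrogen. Two ring bonds break, C1-C7 and C9-C2. C1 stays bonded to C2, and C1-C2 rises to a double bond. C7 stays bonded to C9, and C7-C9 rises to a double bond. C1 and C2 leave with the oxygen as the ketene `C=C=O`, and C7 and C9 leave with the isobutyl group as the alkene `C=CCC(C)C`. That much anyone can read off the drawing. How the two breaks share out along the path, how far apart the atoms stand at the top, and how high that top lies cannot be read off it.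

The forecaster reasoned backward from the addition of a ketene to an alkene. It reasoned that the central ketene carbon C2 would bond to C9 well before C1 reached C7. It reasoned that this order would leave positive charge on C7, the carbon with the isobutyl group. The isobutyl group was thought to help C7 carry that charge. In the direction drawn, C1-C7 should then be the bond that is largely gone at the transition state, while C9-C2 should be only moderately stretched and should keep real bonding character. The forecaster guessed a distance for each of these two bonds on that reasoning. For the climb, the forecaster thought that two ring single bonds would be traded for pi bonds in two separate fragments. It reasoned that the opening of the ring would repay only part of that cost. It guessed a barrier from that balance. The forecaster expected a late transition state that would look much like the products, with the ring well on the way to open.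

Now for the calculation. It locates a saddle point with a single imaginary frequency of 274i cm-1, and the path runs in one stage. Take C1-C7 to begin with. The ring has a C1-C7 distance of 1.56 Å at the reactant end of the path, and the optimised saddle point has a C1-C7 distance of 2.59 Å at the transition state. The forecast of 2.35 Å for C1-C7 is 0.24 Å shorter than the calculated value. The second breaking bond opens with a C9-C2 distance of 1.53 Å at the reactant end of the path, and the saddle point carries a C9-C2 distance of 1.69 Å at the transition state. The forecast of 1.85 Å for C9-C2 is 0.16 Å longer than the calculated value. In the motion over the saddle point, the two bonds share the work: of the stretching of the two breaking bonds in the imaginary mode, C1-C7 makes up 48%.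

By bond order is meant the Wiberg bond order in the IAO basis, by charge the IAO charge, at B3LYP-D3(BJ)/def2-SVP. How much bonding remains in the ring at the saddle point? The two breaking bonds appear as C1-C7 with a bond order of 0.30 at the transition state and C9-C2 with a bond order of 0.68. The two bonds headed for double bonds appear as C1-C2 with a bond order of 1.41 and C7-C9 with a bond order of 1.23. C1-C7 has covered 70% of the way to its product bond order, and C9-C2 has covered 29% of the way to its product bond order. Along the path C1-C7 changes before C9-C2. On average the two breaking bonds stand at 49% of their change in bond order at the transition state. As to where the saddle point stands on the path, the blind forecast that the transition state would be late does not hold: the transition state is central.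

The remaining question is the energy. Energies are given in electronic energy at ωB97M-V/def2-TZVP//B3LYP-D3(BJ)/def2-SVP in the gas phase, unless something else is named, and a barrier is counted from the minimum at the reactant end of the path. The balance between the ring and the two fragments comes to a 22.9 kcal/mol reaction energy in electronic energy between the minima at the two ends of the path at ωB97M-V/def2-TZVP//B3LYP-D3(BJ)/def2-SVP in the gas phase. The climb itself comes out as a barrier of 50.4 kcal/mol in electronic energy above the minimum at the reactant end of the path at ωB97M-V/def2-TZVP//B3LYP-D3(BJ)/def2-SVP in the gas phase. The blind forecast of 55.0 kcal/mol for the barrier in electronic energy above the minimum at the reactant end of the path at ωB97M-V/def2-TZVP//B3LYP-D3(BJ)/def2-SVP in the gas phase lies 4.6 kcal/mol over the calculated value.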